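`CC(C)(C)/[CH:6]=[CH:4]\[CH2:2][B:9](C)C`

The question is which bonds change in the step below and what the calculation gives for its barrier. As drawn, a tert-butyl group stands on C6 and a dimethylboryl group on C2, and C4 links these two carbons in an allyl unit: `CC(C)(C)/[CH:6]=[CH:4]\[CH2:2][B:9](C)C>>CC(C)(C)[C@H:6]([B:9](C)C)[CH:4]=[CH2:2]`. As drawn, from left to right, this step is a 1,3-borotropic shift of an allylboron compound. The reactant is an open chain and holds no ring. C6 carries one hydrogen and the tert-butyl group, C4 carries one hydrogen, and C2 is a methylene carbon. The double bond joins C6 to C4, and it is drawn with the tert-butyl group and C2 cis to each other. B9 is bonded to three carbons, C2 and two methyl groups, and no atom in the molecule carries a formal charge. The carbons C2, C4 and C6 stay linked as one chain through the step, every hydrogen stays on its carbon, and both methyl groups stay on boron. B9-C6 forms and B9-C2 breaks, so boron ends on the carbon that carries the tert-butyl group. C2-C4 rises to a double bond and C4-C6 drops to a single bond. What is new in the product is a terminal vinyl group, C4 and C2, attached to C6. C6 now bears four different groups, hydrogen, tert-butyl, boron and that vinyl group, and the product is drawn as one enantiomer. The geometries come from B3LYP-D3(BJ)/def2-SVP; the barriers, electronic energies in the gas phase, count from the reactant at its lowest located minimum. This step's barrier is 15.3 kcal/mol at M06-2X/def2-TZVP and 17.2 kcal/mol at ωB97M-V/def2-TZVP: it moves by +1.9 kcal/mol. Over 47 steps of the class, computed alike, that change has a median of +1.5 kcal/mol; its middle eight tenths run from +1.2 kcal/mol to +1.7 kcal/mol: this step lies over the upper end of that span. A next step of this class computed alike: its barrier at M06-2X/def2-TZVP plus the class's median, give or take 0.3 kcal/mol, is what to expect at ωB97M-V/def2-TZVP: it held in eight of ten or more of these steps. This step's own sum, 16.8 kcal/mol, misses its barrier at ωB97M-V/def2-TZVP by 0.4 kcal/mol: more than the allowance.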